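`CC[S:6][O:4][CH2:2][C:3]#[C:7]CC(=O)OC`

A: An ethyl group sits on S6, and O4 joins S6 to the methylene carbon C2. C2 stands next to the alkyne carbon C3, and the alkyne's other carbon, C7, carries a methylene group that bears the methyl ester.

B: And the step as drawn?

A: It runs `CC[S:6][O:4][CH2:2][C:3]#[C:7]CC(=O)OC>>CC[S@:6](=[O:4])[C:7](CC(=O)OC)=[C:3]=[CH2:2]`. As drawn, from left to right, this step is a [2,3]-sigmatropic rearrangement of a propargylic sulfenate to an allenyl sulfoxide.

B: Which bonds must change to get from one side to the other?

A: C7-S6 forms and C2-O4 breaks. On the drawn structures C3-C2 rises to a double bond, O4-S6 rises to a double bond and C7-C3 drops to a double bond. C2 ends up as the methylene end of the allene, with C3 at its centre and C7 carrying sulfur. The reacting atoms S6, O4, C2, C3 and C7 form a ring of five atoms at the transition state.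

B: What does one expect from the structures alone, before any energy?

A: The forecaster pictured a compact and ordered cyclic shift with no charges created. It reasoned that such a shift should go readily.

B: And the balance of the bonds?

A: The forecaster reasoned that a strong sulfur-oxygen double bond and a sulfur-carbon bond should outweigh the weak sulfur-oxygen single bond and the carbon-oxygen bond. It expected the allene to cost something, but that cost should stay smaller than the gain from the sulfoxide.

B: Then to the climb. What is the convention?

A: Energies are given in electronic energy at ωB97M-V/def2-TZVP//B3LYP-D3(BJ)/def2-SVP in the gas phase and a barrier is counted from the reactant at its lowest located minimum, unless something else is named. The calculation gives the step a barrier of 21.5 kcal/mol at ωB97M-V/def2-TZVP//B3LYP-D3(BJ)/def2-SVP in the gas phase, in electronic energy, above the reactant at its lowest located minimum. The blind forecast of 17.0 kcal/mol for the barrier in electronic energy above the reactant at its lowest located minimum at ωB97M-V/def2-TZVP//B3LYP-D3(BJ)/def2-SVP in the gas phase was 4.5 kcal/mol too low.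

B: That is bare electronic energy. What comes first beside it?

A: Zero-point energy, the vibrational energy that a molecule keeps even at its lowest level, is the first term to bring in. With that term the step has a barrier of 20.4 kcal/mol at ωB97M-V/def2-TZVP//B3LYP-D3(BJ)/def2-SVP in the gas phase, in electronic energy with zero-point energy, above the reactant at its lowest located minimum.

B: Enthalpy next?

A: Enthalpy brings a barrier of 20.0 kcal/mol at ωB97M-V/def2-TZVP//B3LYP-D3(BJ)/def2-SVP in the gas phase, in enthalpy, above the reactant at its lowest located minimum.

B: And free energy?

A: The harmonic treatment gives a barrier of 21.7 kcal/mol at ωB97M-V/def2-TZVP//B3LYP-D3(BJ)/def2-SVP in the gas phase, in free energy (harmonic, 1 atm), above the reactant at its lowest located minimum. Treating the low modes separately yields a barrier of 21.2 kcal/mol at ωB97M-V/def2-TZVP//B3LYP-D3(BJ)/def2-SVP in the gas phase, in free energy (low modes after Grimme, 1 atm), above the reactant at its lowest located minimum.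

B: Does the standard state enter?

A: The harmonic treatment there has a barrier of 21.7 kcal/mol at ωB97M-V/def2-TZVP//B3LYP-D3(BJ)/def2-SVP in the gas phase, in free energy (harmonic, 1 M), above the reactant at its lowest located minimum. The low-mode treatment has a barrier of 21.2 kcal/mol at ωB97M-V/def2-TZVP//B3LYP-D3(BJ)/def2-SVP in the gas phase, in free energy (low modes after Grimme, 1 M), above the reactant at its lowest located minimum.

B: So far every barrier starts at the reactant's lowest minimum. Is there a second starting point?

A: The path's own end is one, with a barrier of 21.5 kcal/mol at ωB97M-V/def2-TZVP//B3LYP-D3(BJ)/def2-SVP in the gas phase, in electronic energy, above the minimum at the reactant end of the path.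

B: Where does the step lead?

A: The step has a reaction energy of -4.0 kcal/mol at ωB97M-V/def2-TZVP//B3LYP-D3(BJ)/def2-SVP in the gas phase, in electronic energy, between the reactant and the product, each at its lowest located minimum. The blind forecast of -22.0 kcal/mol for the reaction energy in electronic energy between the reactant and the product, each at its lowest located minimum at ωB97M-V/def2-TZVP//B3LYP-D3(BJ)/def2-SVP in the gas phase was 18.0 kcal/mol too low. The path has a reaction energy of -2.1 kcal/mol at ωB97M-V/def2-TZVP//B3LYP-D3(BJ)/def2-SVP in the gas phase, in electronic energy, between the minima at the two ends of the path. The calculation finds a reaction energy of 6.4 kcal/mol at B3LYP-D3(BJ)/def2-SVP in the gas phase, in electronic energy, between the minima at the two ends of the path.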